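`C[C@@:5]12C[C@@H](C(F)(F)C(F)(F)F)[C@@H:1]([CH:2]=[N:8]1)[N:7]=[N:4]2`

Start with the drawing and the two bridgehead carbons. C5 carries a methyl group and a ring methylene, and it is bonded to both N4 and N8. C1 carries a hydrogen and is bonded to N7 and C2; its third ring neighbour is the carbon that bears the pentafluoroethyl group. Three bridges of two atoms each join these bridgeheads: N4 and N7, doubly bonded; C2 and N8, doubly bonded; and the methylene with its substituted neighbour.

The reaction as drawn is `C[C@@:5]12C[C@@H](C(F)(F)C(F)(F)F)[C@@H:1]([CH:2]=[N:8]1)[N:7]=[N:4]2>>C[C:5]1=[N:8][CH:2]=[CH:1][C@H](C(F)(F)C(F)(F)F)C1.[N:7]#[N:4]`.

As drawn, from left to right, this step is a retro-Diels-Alder loss of dinitrogen from the bicyclic adduct of an azine and an alkene.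

Two bonds break, C5-N4 and N7-C1. C5-N8 rises to a double bond, C1-C2 rises to a double bond, C2-N8 drops to a single bond, and N4-N7 becomes the triple bond of the departing dinitrogen. The product ring has six atoms, one of them nitrogen.

How high is the climb to the saddle point of this step? And how much does that figure depend on what is counted and on how it is computed?

The convention comes first: energies are given in electronic energy at ωB97M-V/def2-TZVP//B3LYP-D3(BJ)/def2-SVP in the gas phase, unless something else is named, and a barrier is counted from the reactant at its lowest located minimum. In bare electronic energy the calculation finds a 10.3 kcal/mol barrier at ωB97M-V/def2-TZVP//B3LYP-D3(BJ)/def2-SVP in the gas phase, in electronic energy, above the reactant at its lowest located minimum. Zero-point energy is the first correction, and with it the step has an 8.5 kcal/mol barrier at ωB97M-V/def2-TZVP//B3LYP-D3(BJ)/def2-SVP in the gas phase, in electronic energy with zero-point energy, above the reactant at its lowest located minimum. Enthalpy comes next, with an 8.7 kcal/mol barrier at ωB97M-V/def2-TZVP//B3LYP-D3(BJ)/def2-SVP in the gas phase, in enthalpy, above the reactant at its lowest located minimum.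

The free energy of activation is the free energy difference between the saddle point and the starting minimum, the quantity that enters a rate expression.

Free energy itself gives an 8.2 kcal/mol barrier at ωB97M-V/def2-TZVP//B3LYP-D3(BJ)/def2-SVP in the gas phase, in free energy (harmonic, 1 atm), above the reactant at its lowest located minimum. With the low modes handled differently, the step shows an 8.2 kcal/mol barrier at ωB97M-V/def2-TZVP//B3LYP-D3(BJ)/def2-SVP in the gas phase, in free energy (low modes after Grimme, 1 atm), above the reactant at its lowest located minimum. A change of standard state brings an 8.2 kcal/mol barrier at ωB97M-V/def2-TZVP//B3LYP-D3(BJ)/def2-SVP in the gas phase, in free energy (harmonic, 1 M), above the reactant at its lowest located minimum. Changing both brings an 8.2 kcal/mol barrier at ωB97M-V/def2-TZVP//B3LYP-D3(BJ)/def2-SVP in the gas phase, in free energy (low modes after Grimme, 1 M), above the reactant at its lowest located minimum.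

Now the structures stay put and only the method behind the energy changes. Keeping the structures of the saddle point and of the minima on both sides as B3LYP-D3(BJ)/def2-SVP gave them, the barrier in electronic energy above the reactant at its lowest located minimum in the gas phase is 7.0 kcal/mol at B3LYP-D3(BJ)/def2-SVP, 9.9 kcal/mol at M06-2X/6-31G(d), 10.4 kcal/mol at PBE0-D3(BJ)/def2-SVP, 9.4 kcal/mol at PBE0-D3(BJ)/def2-TZVP and 10.3 kcal/mol at ωB97M-V/def2-TZVP. Each of these can be set against the method that built the structures. Taking them in turn, with B3LYP-D3(BJ)/def2-SVP as the reference, M06-2X/6-31G(d)//B3LYP-D3(BJ)/def2-SVP gives a barrier, counted from the reactant at its lowest located minimum, that is 2.9 kcal/mol higher, in electronic energy in the gas phase. Next, with B3LYP-D3(BJ)/def2-SVP as the reference, PBE0-D3(BJ)/def2-SVP//B3LYP-D3(BJ)/def2-SVP gives a barrier, counted from the reactant at its lowest located minimum, that is 3.4 kcal/mol higher, in electronic energy in the gas phase. Then, with B3LYP-D3(BJ)/def2-SVP as the reference, PBE0-D3(BJ)/def2-TZVP//B3LYP-D3(BJ)/def2-SVP gives a barrier, counted from the reactant at its lowest located minimum, that is 2.4 kcal/mol higher, in electronic energy in the gas phase.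

What does a surrounding solvent do to the climb? For a polar continuum, at B3LYP-D3(BJ)/def2-SVP, in electronic energy, a conductor-like polarizable continuum model of acetonitrile in place of the gas phase raises the barrier, counted from the reactant at its lowest located minimum, by 1.6 kcal/mol. Staying with that solvent, at B3LYP-D3(BJ)/def2-SVP, in electronic energy, the SMD (solvation model based on density) continuum model of acetonitrile in place of the gas phase raises the barrier, counted from the reactant at its lowest located minimum, by 2.0 kcal/mol. Turning to the other solvent, at B3LYP-D3(BJ)/def2-SVP, in electronic energy, a conductor-like polarizable continuum model of toluene in place of the gas phase moves the barrier, counted from the reactant at its lowest located minimum, by 0.9 kcal/mol, which counts as about the same. Its second model comes next: at B3LYP-D3(BJ)/def2-SVP, in electronic energy, the SMD (solvation model based on density) continuum model of toluene in place of the gas phase moves the barrier, counted from the reactant at its lowest located minimum, by 0.9 kcal/mol, which counts as about the same.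

Where does the step lead? The step has a reaction energy of -37.2 kcal/mol at ωB97M-V/def2-TZVP//B3LYP-D3(BJ)/def2-SVP in the gas phase, in electronic energy, between the minima at the two ends of the path. The path shows a reaction energy of -35.0 kcal/mol at B3LYP-D3(BJ)/def2-SVP in the gas phase, in electronic energy, between the minima at the two ends of the path.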